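`CO[C@@H:4]1[C:8](=O)[CH:3]=[C:2]1O[Si](C)(C)C`

What does changing the group on C2 do to the opening of this four-membered ring?

Let us start with what the drawings tell us. Both reactants are built on a four-membered ring. Going round it we meet C2, C3, C8 and C4. C8 is the carbonyl carbon, C4 carries a methoxy group, and C3 carries a hydrogen. In `CO[C@@H:4]1[C:8](=O)[CH:3]=[C:2]1O[Si](C)(C)C` the group on C2 is trimethylsiloxy, and in `CO[C@@H]1C(=O)C=C1c1ccc(Br)cc1` it is 4-bromophenyl. Nothing else differs between the two.

Now the reaction itself. C8-C4 breaks. In the same step C2-C4 rises to a double bond, C3-C2 drops to a single bond and C8-C3 rises to a double bond, leaving a ketene. For the trimethylsiloxy member the whole change is `CO[C@@H:4]1[C:8](=O)[CH:3]=[C:2]1O[Si](C)(C)C>>CO/[CH:4]=[C:2](/O[Si](C)(C)C)[CH:3]=[C:8]=O`. The varied group therefore sits on a reacting atom, next to C4, which is one end of the bond that breaks.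

What might one foresee from this alone? The forecaster argued that the siloxy oxygen would push electron density through the double bond into the carbonyl, which should lower the energy of the reactant. The forecaster reasoned that this push would be dismantled once the ring carbonyl becomes a ketene. It concluded that the siloxy group would stabilise the starting point more than the transition state. To the forecaster the 4-bromophenyl group was a much weaker donor toward the carbonyl. It thought that the aryl ring would conjugate with the developing system at the transition state. The forecaster concluded that the 4-bromophenyl member would have the lower barrier, and it guessed a figure for the gap.

The level is ωB97M-V/def2-TZVP//B3LYP-D3(BJ)/def2-SVP in the gas phase and the energies are given in electronic energy, unless something else is named; a barrier is counted from the reactant at its lowest located minimum. On the two barriers, the blind forecast that the 4-bromophenyl member would have the lower barrier holds: the barrier in electronic energy above the reactant at its lowest located minimum at ωB97M-V/def2-TZVP//B3LYP-D3(BJ)/def2-SVP in the gas phase for the 4-bromophenyl member, 37.3 kcal/mol, is lower than that for the trimethylsiloxy member, 38.7 kcal/mol. The blind forecast of 3.0 kcal/mol for the gap by which the 4-bromophenyl member would lie below the other, both barriers taken in electronic energy above the reactant at its lowest located minimum at ωB97M-V/def2-TZVP//B3LYP-D3(BJ)/def2-SVP in the gas phase, came out 1.6 kcal/mol too large, which counts as a hit. Going from one group to the other, the barrier in electronic energy above the reactant at its lowest located minimum at ωB97M-V/def2-TZVP//B3LYP-D3(BJ)/def2-SVP in the gas phase of the 4-bromophenyl member lies 1.4 kcal/mol below that of the trimethylsiloxy member.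

Next, let us look inside each transition state. By bond order is meant the Wiberg bond order in the IAO basis, at B3LYP-D3(BJ)/def2-SVP. The bond to ask about is the one that breaks, C8-C4. The share of its change in bond order that C8-C4 has made at the transition state of the trimethylsiloxy member, 60%, and that at the transition state of the 4-bromophenyl member, 57%, are about the same. And where does each saddle point stand on its path? Here the transition state is central in both members.

You will also want to know where the step ends. The reaction energy in electronic energy between the separate, relaxed molecules of the two sides at ωB97M-V/def2-TZVP//B3LYP-D3(BJ)/def2-SVP in the gas phase for the 4-bromophenyl member, -1.3 kcal/mol, is lower than that for the trimethylsiloxy member, 5.5 kcal/mol.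

One comparison of the barriers remains. The barrier in electronic energy above the reactant at its lowest located minimum at B3LYP-D3(BJ)/def2-SVP in the gas phase for the trimethylsiloxy member, 35.2 kcal/mol, is higher than that for the 4-bromophenyl member, 33.2 kcal/mol.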